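`c1ccc(/[C:7]([CH:2]=[CH2:4])=[CH:6]/[CH3:3])cc1`

A: H3-C4 has to form and H3-C3 has to break, in `c1ccc(/[C:7]([CH:2]=[CH2:4])=[CH:6]/[CH3:3])cc1>>c1ccc(/[C:7](=[CH:2]/[CH3:4])[CH:6]=[CH2:3])cc1`.

B: That is the hydrogen. What do the carbons between C3 and C4 have to do?

A: Read the two sides against each other. C3-C6 rises to a double bond and C7-C2 rises to a double bond, while C6-C7 drops to a single bond and C2-C4 drops to a single bond. The phenyl group stays on C7 throughout. The step drawn here, read from left to right, is a [1,5]-sigmatropic hydrogen shift. The molecules on the two sides of this step are the same, though atoms have changed places: the step is degenerate.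

B: Where was the geometry of the saddle point found?

A: The saddle point and the minima on both sides were optimised at B3LYP-D3(BJ)/def2-SVP. Each further level is a single point on those structures.

B: Then the open questions are these. How high is the saddle point above the reactant at each level? And how many kcal/mol separate each level from the one that supplied the structures?

A: Let us take the differences ahead of the barriers, and fix the convention now: the setting, unless another is named: electronic energy, B3LYP-D3(BJ)/def2-SVP, the gas phase, with a barrier measured from the reactant at its lowest located minimum.

B: Start with the level that keeps the name B3LYP-D3(BJ) and changes the basis set. What does going to B3LYP-D3(BJ)/def2-TZVP do to the barrier?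

A: Set against B3LYP-D3(BJ)/def2-SVP, B3LYP-D3(BJ)/def2-TZVP//B3LYP-D3(BJ)/def2-SVP raises the barrier, counted from the reactant at its lowest located minimum, by 1.4 kcal/mol; both barriers are in electronic energy in the gas phase.

B: And going to M06-2X/6-31G(d), where the name of the functional and that of the basis set both differ?

A: Set against B3LYP-D3(BJ)/def2-SVP, M06-2X/6-31G(d)//B3LYP-D3(BJ)/def2-SVP raises the barrier, counted from the reactant at its lowest located minimum, by 3.2 kcal/mol; both barriers are in electronic energy in the gas phase.

B: Now the barriers themselves, in that order of levels. What does each one come to?

A: One set of structures, the saddle point and the minima on both sides as optimised at B3LYP-D3(BJ)/def2-SVP, gives a barrier in electronic energy above the reactant at its lowest located minimum in the gas phase of 34.9 kcal/mol at B3LYP-D3(BJ)/def2-SVP, 36.3 kcal/mol at B3LYP-D3(BJ)/def2-TZVP and 38.1 kcal/mol at M06-2X/6-31G(d).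

B: That leaves the energy between the two ends of the step. What does each level give for it?

A: The level of the structures gives a 0.0 kcal/mol reaction energy at B3LYP-D3(BJ)/def2-SVP in the gas phase, in electronic energy, between the reactant and the product, each at its lowest located minimum. Next comes a 0.0 kcal/mol reaction energy at B3LYP-D3(BJ)/def2-TZVP//B3LYP-D3(BJ)/def2-SVP in the gas phase, in electronic energy, between the reactant and the product, each at its lowest located minimum. The calculation closes with a 0.0 kcal/mol reaction energy at M06-2X/6-31G(d)//B3LYP-D3(BJ)/def2-SVP in the gas phase, in electronic energy, between the reactant and the product, each at its lowest located minimum.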